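`C[C:7](=O)[O:1]/[CH:9]=[CH:4]\[CH:5]=[N:2]\c1ccccc1Cl`

N2-C7 forms and O1-C7 breaks in `C[C:7](=O)[O:1]/[CH:9]=[CH:4]\[CH:5]=[N:2]\c1ccccc1Cl>>C[C:7](=O)[N:2](c1ccccc1Cl)/[CH:5]=[CH:4]\[CH:9]=[O:1]`. The step drawn here, read from left to right, is a 1,5-shift of an acyl group from oxygen to nitrogen. The reactant `C[C:7](=O)[O:1]/[CH:9]=[CH:4]\[CH:5]=[N:2]\c1ccccc1Cl` is an enol ester and an imine in one molecule. Its O1 is the ester oxygen, bonded to the acetyl carbon C7 and to the alkene carbon C9, and its N2 is the imine nitrogen, double-bonded to C5 and carrying an ortho-chlorophenyl ring. The product `C[C:7](=O)[N:2](/[CH:5]=[CH:4]\[CH:9]=[O:1])c1ccccc1Cl` is an amide and an aldehyde in one molecule. In it N2 is the amide nitrogen and C7 the amide carbonyl carbon, and the nitrogen keeps its aryl ring, with the chlorine ortho to the ring carbon bonded to N2. O1 ends as the aldehyde oxygen. The five atoms O1, C9, C4, C5 and N2 form an open chain, and C7 is bonded to one end of it on the reactant side and to the other end on the product side. Along this chain, C9-O1 rises to a double bond and C4-C9 drops to a single bond. C5-C4 rises to a double bond and N2-C5 drops to a single bond. As drawn, O1 and C5 stand cis across the double bond C4-C9 of the reactant, and N2 and C9 stand cis across the double bond C5-C4 of the product. Each reaction energy is the difference between the reactant and the product, each at its lowest located minimum: what the product side has, less what the reactant side has; geometries, harmonic frequencies and energies are all computed at B3LYP-D3(BJ)/def2-SVP in the gas phase; in this class one molecule becomes another; 298.15 K, every species an ideal gas at 1 atm. This step has an electronic reaction energy of -7.6 kcal/mol; in free energy it stands at -5.9 kcal/mol: a correction of +1.7 kcal/mol. By itself the entropy term is +1.3 kcal/mol: no molecule is gained or lost, so little free motion is traded for vibration or back; beside the entropy term stands +0.4 kcal/mol of zero-point energy and thermal enthalpy. Class aside, over 14,077 computed steps in which one molecule becomes another, none larger than 26 non-hydrogen atoms, the median correction is 0.0 kcal/mol, four in five from -1.7 kcal/mol to +2.8 kcal/mol; so a step of no known class is estimated by its electronic reaction energy unchanged, with 2.8 kcal/mol as the margin. Narrowed to this class (156 counted steps) the median correction is +1.4 kcal/mol and four in five fall between +0.5 kcal/mol and +2.4 kcal/mol; the step told here stands inside that range. The reaction energy in free energy of a further step of this class is estimated by its electronic reaction energy plus 1.4 kcal/mol, the margin being 1.0 kcal/mol (how far that range reaches from its median); what the margin covers is the correction's spread, not the error of a reaction energy. Worked on this step, the rule by the count of molecules keeps -7.6 kcal/mol; computed: -5.9 kcal/mol; 1.7 kcal/mol apart, inside the count's margin of 2.8 kcal/mol. With the class's median instead, -7.6 kcal/mol plus 1.4 kcal/mol makes -6.2 kcal/mol, 0.3 kcal/mol away from the computed -5.9 kcal/mol, inside the class's margin of 1.0 kcal/mol; on this step the class's rule is the closer of the two.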